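Question: for the step `C[N:3]([NH:1][OH:5])[CH2:6]C>>C[CH3:6].C/[N:3]=[NH+:1]\[O-:5]`, how high is the barrier, and which of C6-N3 and C6-H5 is further along at the transition state? On the convention of the answer: the level is B3LYP-D3/TZVP in the gas phase and the energies are given in electronic energy, unless something else is named; a barrier is counted from the reactant as the data set optimised it on its own. The RGD1 data set reports no path followed from this saddle point at a DFT level; it assigned the saddle point to this reaction with a trained classifier; the energies, at B3LYP-D3/TZVP, are the set's own, and the bond orders and charges are ours, at B3LYP-D3(BJ)/def2-SVP on the set's geometries.

Solution. Begin with the structures as drawn. The reactant `C[CH2:6][N:3](C)[NH:1][OH:5]` has a chain of three heteroatoms, N3, N1 and O5. N3 bears a methyl group and an ethyl group whose methylene carbon is C6, and O5 bears the hydrogen H5. On the product side stand two molecules, `C[CH3:6]` and `C/[N:3]=[NH+:1]\[O-:5]`. Comparing the two sides gives the bonds. C6-N3 breaks, O5-H5 breaks, and C6-H5 forms, so the ethyl group leaves with the hydroxyl hydrogen as ethane. N3-N1 rises to a double bond, and in the drawn product N1 carries a positive and O5 a negative formal charge. The reacting atoms C6, N3, N1, O5 and H5 form a ring of five atoms at the transition state.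

What can be said of the barrier without a computer? The forecaster reasoned that cutting a bond between nitrogen and a saturated carbon is costly in itself. It reasoned that the new bond from carbon to hydrogen and the growing double bond between the nitrogens would repay only part of that cost at the saddle point. The forecaster thought that the ethyl group is a poor leaving fragment, with C6 expected to carry carbanion-like or radical-like character. It also expected the five-membered array to force a bent hydrogen transfer, which should add to the cost. The calculation gives a barrier in electronic energy at B3LYP-D3/TZVP in the gas phase (above the reactant as the data set optimised it on its own) that comes to 62.7 kcal/mol. On the height: the blind forecast of 46.0 kcal/mol for the barrier in electronic energy at B3LYP-D3/TZVP in the gas phase (above the reactant as the data set optimised it on its own) came out 16.7 kcal/mol too low.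

The two sides themselves come next. The calculation gives a reaction energy of 1.4 kcal/mol in electronic energy at B3LYP-D3/TZVP in the gas phase (between the molecules of the two sides, each as the data set optimised it on its own). For the back reaction it gives a reverse barrier in electronic energy at B3LYP-D3/TZVP in the gas phase (above the separate products, each as the data set optimised it on its own) that comes to 61.3 kcal/mol.

Now the geometry of the saddle point. The forecaster expected C6-N3 to be stretched well beyond its normal length there. It pictured the hydrogen H5 as sitting rather near C6, with the new bond expected to be partly made. The calculated saddle point shows 1.54 Å for C6-H5 and 2.36 Å for C6-N3 and 1.14 Å for O5-H5 at the transition state. On the forming bond: the forecast of 1.42 Å for C6-H5 came out 0.12 Å too short, which counts as a hit. On the breaking bond to nitrogen: the forecast of 2.15 Å for C6-N3 came out 0.21 Å too short.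

How far has each bond come? A word on the measures used: the bond orders are of Wiberg's kind, in the IAO basis and the charges are IAO charges, at B3LYP-D3(BJ)/def2-SVP on the data set's geometries. At the saddle point the calculation finds a bond order of 0.39 for C6-N3 at the transition state and a bond order of 0.35 for C6-H5. In shares of the whole change, C6-N3 has made 60% of its change in bond order, and C6-H5 has made 36% of its change in bond order. The comparison asked for reads plainly: at the transition state, C6-N3 is further along than C6-H5. The carbon that is being handed over from nitrogen to hydrogen shows a charge of -0.40 e on C6 at the transition state, and the hydrogen shows a charge of 0.24 e on H5. For the position of the saddle point between the two sides, the transition state is central.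

In short: a barrier of 62.7 kcal/mol in electronic energy at B3LYP-D3/TZVP in the gas phase (above the reactant as the data set optimised it on its own); C6-N3 further along than C6-H5 at the transition state.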